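On seeing the structures, the forecaster thought of a dipolar cycloaddition in which a single bond plays the part that a double bond usually plays. The drawing invites that reading. One molecule, `C=C(C)[C-:3](C)[NH+:6]=[CH2:5]`, carries a formal negative charge on C3 and a formal positive charge on N6, with the methylene carbon C5 at the other side of the nitrogen. The other molecule is methane, `[CH4:2]`. To reach the amine `C=C(C)[CH:3](C)[NH:6][CH2:5][CH3:2]`, C2-H2 breaks, C3-H2 forms and C5-C2 forms, and the formal charges vanish from the drawing.

The forecaster reasoned that C3 is joined to an alkenyl group and that its negative charge would be spread out over it. A carbon of that kind should be slow to pick up a hydrogen, the forecaster argued, and the barrier should go up for it. The methylene end C5 was thought to be a willing partner for a carbon group. Methane, in the forecaster's view, would offer no polarity to work with, and its bond to hydrogen was thought to be among the strongest there are. The forecaster concluded that C2-H2 would have to be stretched a good deal before either new bond could give anything back. The forecaster also assumed that the overall change would release a lot of energy, so the saddle point should not lie close to the product. The forecaster judged that the inertness of methane should keep it from lying close to the starting materials as well. From this the forecaster pictured a hydrogen about midway between C2 and C3, and it expected a carbon-carbon contact that would still be long. For the height of the barrier the forecaster expected a value of the kind that goes with attacking an alkane by means of a dipolar reagent.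

Now to the computed result, beginning with names: partner A is `[CH2:5]=[NH+:6][C-:3](C)C(=C)C`, which bears C3, C5 and N6, and partner B is `[CH4:2]`, which bears C2 and H2. At the saddle point the reacting atoms C3, N6, C5, C2 and H2 form a ring of five atoms, and along the path the bonds change in one stage.

The hydrogen in flight is the natural place to look in that ring. The optimised structure has a C3-H2 distance of 1.35 Å at the transition state, and at the end of the path it settles to a C3-H2 distance of 1.12 Å at the product end of the path. The blind forecast of 1.45 Å for C3-H2 at the transition state is 0.10 Å longer than the calculated value and counts as a hit. On the methane side, the bond being given up starts from a C2-H2 distance of 1.10 Å at the reactant end of the path and reaches a C2-H2 distance of 1.47 Å at the transition state.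

Next comes the carbon-carbon contact between the methylene end and the methyl group. The calculation finds a C5-C2 distance of 2.42 Å, against a C5-C2 distance of 1.53 Å at the product end of the path. For this distance, the blind forecast of 2.25 Å for C5-C2 at the transition state is 0.17 Å shorter than the calculated value.

Lengths are one way to look at a bond in the making, bond orders are another, and here by bond order is meant the Wiberg bond order in the IAO basis, by charge the IAO charge, at B3LYP-D3(BJ)/def2-SVP. Counted that way, C3-H2 stands at 55% of its change in bond order at the transition state, and C2-H2 stands at 55% of its change in bond order. For the carbon-carbon bond, C5-C2 stands at 38% of its change in bond order. Over the whole set, the three forming and breaking bonds have made 49% of their change in bond order on average. As to where the saddle point lies along the way, the blind forecast that the transition state would be central holds: this is a central transition state.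

What remains is the price of getting there. For all energies, the level is ωB97M-V/def2-TZVP//B3LYP-D3(BJ)/def2-SVP in the gas phase and the energies are given in electronic energy, unless something else is named; a barrier is counted from the separated molecules. Bending and stretching each molecule into its saddle-point form can be costed separately: methane takes an electronic distortion energy of partner B of 40.7 kcal/mol at B3LYP-D3(BJ)/def2-SVP in the gas phase. The ylide takes an electronic distortion energy of partner A of 31.1 kcal/mol at B3LYP-D3(BJ)/def2-SVP in the gas phase. Against these costs stands an electronic interaction energy of -27.7 kcal/mol between the two distorted partners at the transition state at B3LYP-D3(BJ)/def2-SVP in the gas phase. With the geometry method alone, the climb comes out as a barrier of 44.2 kcal/mol in electronic energy above the separated molecules at B3LYP-D3(BJ)/def2-SVP in the gas phase. The refined energy on the same geometry is a barrier of 43.6 kcal/mol in electronic energy above the separated molecules at ωB97M-V/def2-TZVP//B3LYP-D3(BJ)/def2-SVP in the gas phase. Set against that number, the blind forecast of 40.0 kcal/mol for the barrier in electronic energy above the separated molecules at ωB97M-V/def2-TZVP//B3LYP-D3(BJ)/def2-SVP in the gas phase lies 3.6 kcal/mol under the calculated value.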